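How far does the barrier of a step like this one shift between two kinds of calculation, and what should I allow for on the next one?

Start with the groups on the reacting atoms, as drawn in `[H]/[N:7]=[N+:5](/C(O)(O)O)[CH2-:9].C[CH3:2]>>C[CH2:2][CH2:9][N:5](C(O)(O)O)[NH2:7]`. This step is classed by the bonds that change in it: a carbon-carbon bond forms, a hydrogen-nitrogen bond forms, a carbon-hydrogen bond breaks and a nitrogen-nitrogen double bond becomes a single bond; the other members are steps that start from two molecules, taken from a public data set and computed anew, that share this pattern. For the class it counts which bonds change and which of them share an atom, nothing else in the molecules; no member has more than 9 non-hydrogen atoms.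

Take the first molecule. N5 carries the positive charge and bears three things: a carbon with three hydroxy groups, the methylene end C9 with the negative charge, and N7 through a double bond. N7 bears one hydrogen, and C9 bears two. The second molecule is ethane: C2 bears a methyl group and three hydrogens, and H2 is the one that reacts. Between the two molecules, C9-C2 forms as a new bond, linking the methylene end to the ethane carbon. C2-H2 breaks and N7-H2 forms in the same step, carrying H2 from carbon to nitrogen. N5-N7 drops to a single bond. At the saddle point the reacting atoms C9, C2, H2, N7 and N5 form a ring of five atoms. The product carries no formal charges: N5 now bears a propyl group, its chain running through C9 and C2, and N7 is an amino group with two hydrogens, the former H2 being the new one.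

The geometries come from B3LYP-D3(BJ)/def2-SVP; the barriers, electronic energies in the gas phase, count from the separated molecules. 43.4 kcal/mol at B3LYP/def2-SVP, 38.1 kcal/mol at B3LYP-D3(BJ)/def2-SVP: this step's barrier moves by -5.3 kcal/mol between the two. For that change the class's median is -5.6 kcal/mol over 44 steps computed alike; eight of ten lie between -6.8 kcal/mol and -4.4 kcal/mol; this step lies inside that span. In eight of ten or more of these steps the class's median, added to the barrier at B3LYP/def2-SVP, gave the barrier at B3LYP-D3(BJ)/def2-SVP to within 1.2 kcal/mol: on a next step of the class computed alike allow for that much. Left as it stands, this step's 43.4 kcal/mol at B3LYP/def2-SVP lies 5.3 kcal/mol from its barrier at B3LYP-D3(BJ)/def2-SVP; the class's median added gives a sum of 37.8 kcal/mol, 0.3 kcal/mol away: within the allowance. The 44 steps counted include this step.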